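`FC(F)[C:6](=[CH2:1])[N-:3][N+:2]#[C:4]c1ccccc1>>FC(F)[C:6]1=[N:3][N:2]=[C:4](c2ccccc2)[CH2:1]1`

`COC(OC)[C:6](=[CH2:1])[N-:3][N+:2]#[C:4]c1ccccc1>>COC(OC)[C:6]1=[N:3][N:2]=[C:4](c2ccccc2)[CH2:1]1`

One class holds both reactions shown: taken from left to right as drawn, either one is a 1,5-electrocyclisation of an N-vinyl nitrile imine.

The difluoromethyl member and the dimethoxymethyl member are built on one chain of five labelled atoms, running C1, C6, N3, N2, C4, with a phenyl ring on C4. On the left-hand side of each reaction this chain is open. C1 is a terminal methylene carbon, double-bonded to C6, and C6 is single-bonded to N3. N3 carries a formal negative charge and is single-bonded to N2, while N2 carries a formal positive charge and is triple-bonded to C4. On the right-hand side stands a neutral five-membered ring made of those five atoms, with C1 as a ring methylene between C4 and C6.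

The new bond is C4-C1, which closes the ring. C6-C1 drops to a single bond. N3-C6 rises to a double bond. C4-N2, triple on the left-hand side, is double on the right-hand side. No pair of bonded atoms comes apart, and both formal charges are gone.

The one group that is changed sits on C6. In the difluoromethyl member it is a carbon bearing two fluorines and a hydrogen, and in the dimethoxymethyl member a carbon bearing two methoxy groups and a hydrogen. On the left-hand side this group is attached directly to the alkene carbon C6. On the right-hand side it is attached directly to the ring carbon C6, an atom whose bonds change.

Lower means further towards the negative; at 1.0 kcal/mol or less apart, two reaction energies are too close to call; reactants and products keep their gas-phase structures, and the solvent model is applied to these in a single-point calculation; the reaction energies compared are electronic ones, from the single level B3LYP-D3(BJ)/def2-SVP; right-hand side less left-hand side, taken between the reactant and the product, each at its lowest located minimum: that is either member's reaction energy.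

In the gas phase the reaction energy of the difluoromethyl member is -38.7 kcal/mol and that of the dimethoxymethyl member -40.3 kcal/mol, so that the dimethoxymethyl member lies 1.6 kcal/mol lower.

The difluoromethyl member's reaction energy in a conductor-like polarizable continuum model of acetonitrile amounts to -41.7 kcal/mol, the dimethoxymethyl member's to -42.5 kcal/mol; neither is named as the lower, since 0.8 kcal/mol is too close to call.

The difference, the dimethoxymethyl member's reaction energy less the difluoromethyl member's, is what a formal exchange would cost or give: the dimethoxymethyl member's reaction forwards together with the difluoromethyl member's backwards.

Between the gas phase and the conductor-like model of acetonitrile the shifts in reaction energy are -3.0 kcal/mol for the difluoromethyl member, -2.2 kcal/mol for the dimethoxymethyl member; the difference reads -1.6 kcal/mol in the gas phase and -0.8 kcal/mol in the conductor-like model of acetonitrile and so changes by 0.8 kcal/mol.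

For this class the count runs over 86 pairs, which draw on 59 reactions: this change of medium shifts a reaction energy by 3.5 kcal/mol and the difference within a pair by 0.5 kcal/mol, median sizes; in eight pairs out of ten the difference changes by at most 1.0 kcal/mol; 54 pairs can be ranked in the gas phase, and in the conductor-like model of acetonitrile the ranking is unchanged in 44, reversed in none and lost, as too close, in 10; this pair was itself counted.

Looking ahead to the next pair of this class, no correction is applied: the difference in the gas phase is taken over in the conductor-like model of acetonitrile, and eight times out of ten that misses by 1.0 kcal/mol or less; the lower member stays the lower in 44 of 54 pairs that can be ranked; one reaction energy alone shifts by 3.5 kcal/mol in the median, at least double the 0.5 kcal/mol of a difference; the accuracy of the continuum model is not what these counts test.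

Held against that rule, this pair's difference changes by 0.8 kcal/mol, within the rule's 1.0 kcal/mol; the ranking that can be given in the gas phase, with the dimethoxymethyl member lower, is too close to call in the conductor-like model of acetonitrile.

How often such an estimate holds was counted on some computed cases of the class; for further cases it may hold less often.

The gas-phase reaction energies are better taken from ωB97M-V/def2-TZVP, which on the same geometries gives -50.5 kcal/mol for the difluoromethyl member and -51.7 kcal/mol for the dimethoxymethyl member.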